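`COC[N:5]=[N+:2]=[N-:3].CC[C:4](C)=[CH2:9]>>CC[C@:4]1(C)[N:3]=[N:2][N:5](COC)[CH2:9]1`

`C[N:5]=[N+:2]=[N-:3].CC[C:4](C)=[CH2:9]>>CC[C@:4]1(C)[N:3]=[N:2][N:5](C)[CH2:9]1`

The pair shown is made of two reactions of a single class: from left to right as drawn, a 1,3-dipolar cycloaddition of an azide to an alkene each time.

Same in both: the alkene partner, with a methylene end C9 double-bonded to C4, and C4 carrying one methyl and one ethyl group; and the azide chain N5, N2, N3, with a formal positive charge on N2 and a formal negative charge on N3. The left-hand side of each reaction is two separate molecules, an organic azide and this alkene. The right-hand side of each is one molecule, built around a five-membered ring of C4, N3, N2, N5 and C9. Two bonds are new on that side: N5-C9 and N3-C4. N5-N2 drops to a single bond, and C9-C4 drops to a single bond as well. No bond between labelled atoms is gone outright, but the two formal charges are gone. The one group that changes is the substituent on N5: methoxymethyl in the methoxymethyl member, methyl in the methyl member. N5 is an atom whose bonds change, so in each member the group sits directly on such an atom, on both sides: on the azide end at left, on the ring nitrogen between N2 and C9 at right. In the methoxymethyl member, the group's methylene carbon is the atom on N5, and its oxygen and terminal methyl lie further off, outside the ring.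

What is compared throughout is the electronic reaction energy in the gas phase; a reaction energy is, for both members, the difference between the separate, relaxed molecules of the two sides, left-hand side subtracted from right-hand side; a difference of 1.0 kcal/mol or less is too close to call; above that, the lower reaction energy is the more negative or less positive one; reactants and products keep the structures optimised at B3LYP-D3(BJ)/def2-SVP, at whichever level their energy is computed.

The reaction energies at B3LYP-D3(BJ)/def2-SVP are -30.8 kcal/mol (the methoxymethyl member) and -29.7 kcal/mol (the methyl member); the difference comes to 1.1 kcal/mol, and the lower value belongs to the methoxymethyl member.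

At ωB97M-V/def2-TZVP the reaction energy of the methoxymethyl member is -33.5 kcal/mol and that of the methyl member -32.8 kcal/mol; the two differ by 0.7 kcal/mol: too close to call.

Run the methyl member's reaction forwards and the methoxymethyl member's backwards, on paper: the energy of that exchange is the methyl member's reaction energy less the methoxymethyl member's.

On going from B3LYP-D3(BJ)/def2-SVP to ωB97M-V/def2-TZVP the reaction energy of the methoxymethyl member shifts by -2.7 kcal/mol, the one of the methyl member by -3.1 kcal/mol; that takes the difference from +1.1 kcal/mol to +0.7 kcal/mol: a change of 0.4 kcal/mol.

From 505 reactions of this class 490 pairs were formed and counted: this change of level shifts a reaction energy by 2.9 kcal/mol and the difference within a pair by 0.4 kcal/mol, median sizes; in eight pairs out of ten the difference changes by at most 0.9 kcal/mol; 350 pairs can be ranked at B3LYP-D3(BJ)/def2-SVP, and at ωB97M-V/def2-TZVP the ranking is unchanged in 297, reversed in 3 and lost, as too close, in 50; that count includes this pair.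

In the case of one more pair from this class, take the difference as it stands at B3LYP-D3(BJ)/def2-SVP and use that value at ωB97M-V/def2-TZVP: eight pairs out of ten stay within 0.9 kcal/mol; of the 350 ranked pairs the ranking survives in 297; the 0.4 kcal/mol of a difference compares with 2.9 kcal/mol for a reaction energy on its own: at least double; the accuracy of either level is not what these counts test.

Held against that rule, this pair's difference changes by 0.4 kcal/mol, within the rule's 0.9 kcal/mol; and a ranking is possible at B3LYP-D3(BJ)/def2-SVP (the methoxymethyl member lower) but not at ωB97M-V/def2-TZVP.

How often such an estimate holds was counted on some computed cases of the class; for further cases it may hold less often.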